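The bonds to reckon with come straight off the drawing, `C/[C:9](C(=O)C(F)(F)F)=[S+:4]\[O-:5].c1coc([C:3]#[CH:2])n1>>C[C@:9]1(C(=O)C(F)(F)F)[S:4][O:5][CH:2]=[C:3]1c1ncco1`: C9-C3 and O5-C2 are the two new bonds. The drawing shows no bond lost outright. C9-S4 drops to a single bond, and C3-C2 drops to a double bond. As drawn, from left to right, this step is a 1,3-dipolar cycloaddition of a sulfine (a thiocarbonyl oxide) to an alkyne. This sulfine has two forms, and this step starts from the one with the larger group on carbon across from the oxygen; its barrier and reaction energy count from that form alone. In the product, C9, S4, O5, C2 and C3 make up a five-membered ring. C9 carries a methyl group and a carbonyl group bearing a trifluoromethyl group, and C3 carries the oxazole ring.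

The saddle point and the minima on both sides were optimised at B3LYP-D3(BJ)/def2-SVP. At the saddle point the reacting atoms form a ring of five atoms, and the carbonyl group on C9 is s-cis, its oxygen on the same side of its bond to C9 as the double bond C9-S4. Every further level in this account is a single point on those geometries. How high is the barrier to joining these two molecules, and how much energy comes out of the whole step? How far do those numbers differ from one level to the next?

Here the level is B3LYP-D3(BJ)/def2-SVP in the gas phase, energies are told in electronic energy and a barrier is measured from the separated molecules, save where something else is named. The calculation assigns the step a barrier that comes to 9.9 kcal/mol in electronic energy above the separated molecules at B3LYP-D3(BJ)/def2-SVP in the gas phase. Across the whole step it finds a -66.3 kcal/mol reaction energy in electronic energy between the separate, relaxed molecules of the two sides at B3LYP-D3(BJ)/def2-SVP in the gas phase.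

Now the single points. The first of them assigns the step a barrier that comes to 20.4 kcal/mol in electronic energy above the separated molecules at B3LYP/6-31G(d)//B3LYP-D3(BJ)/def2-SVP in the gas phase. For the whole step it gives a -55.4 kcal/mol reaction energy in electronic energy between the separate, relaxed molecules of the two sides at B3LYP/6-31G(d)//B3LYP-D3(BJ)/def2-SVP in the gas phase. With B3LYP-D3(BJ)/def2-SVP as the reference, B3LYP/6-31G(d)//B3LYP-D3(BJ)/def2-SVP gives a barrier, counted from the separated molecules, that is 10.5 kcal/mol higher, in electronic energy in the gas phase.

The second single point assigns the step a barrier that comes to 9.2 kcal/mol in electronic energy above the separated molecules at PBE0-D3(BJ)/def2-SVP//B3LYP-D3(BJ)/def2-SVP in the gas phase. For the whole step it gives a -73.8 kcal/mol reaction energy in electronic energy between the separate, relaxed molecules of the two sides at PBE0-D3(BJ)/def2-SVP//B3LYP-D3(BJ)/def2-SVP in the gas phase. With B3LYP-D3(BJ)/def2-SVP as the reference, PBE0-D3(BJ)/def2-SVP//B3LYP-D3(BJ)/def2-SVP moves the barrier, counted from the separated molecules, by no more than 0.7 kcal/mol, in electronic energy in the gas phase: the two values count as about the same. Outside that comparison, ωB97M-V/def2-TZVP, which benchmarks usually find more accurate, gives this step a barrier of 20.0 kcal/mol and a reaction energy of -56.4 kcal/mol on the same geometries.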